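`C[CH:7]=O.C/[N:5]=[CH:1]/O`

Student: How is the barrier of this step told, and what margin should I keep on a further step of its class?

Tutor: Start with the ring of four reacting atoms at the saddle point, C7, H7, N5 and C1, in this reaction: `C[CH:7]=O.C/[N:5]=[CH:1]/O>>C[NH:5][CH:1](O)[C:7](C)=O`. A class here gathers steps in which the same bonds change; in this step a carbon-carbon bond forms, a hydrogen-nitrogen bond forms, a carbon-hydrogen bond breaks and a carbon-nitrogen double bond becomes a single bond; its fellow members are steps that start from two molecules, from a public data set, recomputed here. Membership goes by the changing bonds and by which of them share an atom, not by what else the molecules bear; the largest member has 10 non-hydrogen atoms.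

The first molecule, `C[CH:7]=O`, is acetaldehyde. Its carbonyl carbon C7 bears a methyl group, a doubly bonded oxygen and the hydrogen H7. The second molecule, `C/[N:5]=[CH:1]/O`, has a double bond between N5 and C1. N5 bears a methyl group, and C1 bears a hydroxyl group and one hydrogen. C7-H7 breaks, and H7 is taken up by N5 in a new N5-H7 bond. The two molecules join at C1 and C7, where the new C1-C7 bond forms. C1-N5 drops to a single bond. In the product, `C[NH:5][CH:1](O)[C:7](C)=O`, N5 is a secondary amine nitrogen bearing the former H7, its methyl group and C1. C1 bears the hydroxyl group, one hydrogen, N5 and C7, and C7 is a ketone carbon between C1 and its methyl group.

The two barriers told here count from the separated molecules; in this class two molecules meet at the saddle point; all at B3LYP-D3(BJ)/def2-SVP in the gas phase, the geometries and harmonic frequencies too. To the electronic barrier is added the change in zero-point energy, the energy that a molecule's vibrations keep even at absolute zero. With zero-point energy the barrier of this step reads 70.2 kcal/mol, in electronic energy 70.5 kcal/mol: they differ by the correction, -0.3 kcal/mol. Four in five of 75 counted steps of the class show a correction from -2.5 kcal/mol to -0.5 kcal/mol, median -1.8 kcal/mol; this step's correction lies over that range. Taking 1.8 kcal/mol off the electronic barrier of each of these steps gave the one with zero-point energy to within 1.3 kcal/mol in at least four cases in five: the margin to keep. Checked on this step itself: 68.7 kcal/mol from the rule, 70.2 kcal/mol from the calculation, a distance of 1.5 kcal/mol, outside the margin.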